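Let us begin with what the forecaster could see, and what it could not. It has the structures, the bonds that change, the level and the medium, and it has no number from the calculation. We have the same drawing in front of us, so we write the step across the top of the board: `CS[C:6]1=[CH:1][C@@H:2]2[C:3](=O)[O:7][C@H:10]1[CH:8]=[C:4]2c1ccccc1>>O=[C:3]=[O:7].CS[c:6]1[cH:10][cH:8][c:4](-c2ccccc2)[cH:2][cH:1]1`.

The step drawn here, read from left to right, is a retro-Diels-Alder loss of carbon dioxide from the bicyclic adduct of a 2-pyrone and an alkyne.

Let us read the left side slowly. It holds a six-membered carbocycle. The ring atoms run C6, C1, C2, C4, C8 and C10, and the drawing puts double bonds at C1-C6 and C4-C8. A bridge of two atoms, the carbonyl carbon C3 and the oxygen O7, spans the ring from C2 to C10. The methylthio group sits on C6, which is bonded to C10. The phenyl group sits on C4, which is bonded to C2. On the right side of the arrow stand two molecules: carbon dioxide, made from the bridge, and a benzene ring that carries both groups. Two bonds break, C2-C3 and C10-O7.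

Now the forecaster's line of thought. The forecaster reasoned that the driving force should be large because the carbocycle should become aromatic and a very stable small molecule should be released. It thought that an extrusion of this kind should be thermally accessible. The forecaster argued that positive character should develop at C10 as C10-O7 stretches. It mistakenly supposed that the sulfur lone pair should then donate into that carbon through the C1-C6 double bond, though sulfur on C6 donates to C1 and is not conjugated with C10. The phenyl group on C4 would help to spread the developing charge on the other side. On that reasoning, both groups should stabilize a partly zwitterionic transition state and should lower the barrier somewhat. The forecaster concluded that so exothermic a step should have an early transition state resembling the reactant. It expected both breaking bonds to be stretched beyond single-bond length and still uncleaved. The carbon-oxygen bond should be the more extended relative to its normal length, yet the forecaster expected the greater absolute distance in C2-C3.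

Now we turn to the calculation, and we fix the convention: what follows is electronic energy at ωB97M-V/def2-TZVP on geometries from B3LYP-D3(BJ)/def2-SVP in the gas phase wherever nothing else is named, with each barrier counted from the reactant at its lowest located minimum.

How high is the climb? The calculation arrives at a 19.4 kcal/mol barrier in electronic energy above the reactant at its lowest located minimum at ωB97M-V/def2-TZVP//B3LYP-D3(BJ)/def2-SVP in the gas phase.

The blind forecast of 23.0 kcal/mol for the barrier in electronic energy above the reactant at its lowest located minimum at ωB97M-V/def2-TZVP//B3LYP-D3(BJ)/def2-SVP in the gas phase was 3.6 kcal/mol too high.

The whole step carries a -41.7 kcal/mol reaction energy in electronic energy between the separate, relaxed molecules of the two sides at ωB97M-V/def2-TZVP//B3LYP-D3(BJ)/def2-SVP in the gas phase.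

What about the distances? We start with the carbon-carbon bond, where the optimised structures have C2-C3 measuring 1.55 Å at the reactant end of the path and C2-C3 measuring 1.71 Å at the transition state.

The forecast of 2.22 Å for C2-C3 was 0.51 Å too long.

Then comes the carbon-oxygen bond, with C10-O7 measuring 1.47 Å at the reactant end of the path and C10-O7 measuring 1.94 Å at the transition state.

The forecast of 2.10 Å for C10-O7 was 0.16 Å too long.

Distances alone leave the electrons out, so we add one more convention: by bond order is meant the Wiberg bond order in the IAO basis, by charge the IAO charge, at B3LYP-D3(BJ)/def2-SVP.

We look around the carbocycle. The two ring bonds drawn double on the left side of the arrow carry a bond order of 1.61 for C4-C8 at the transition state and a bond order of 1.67 for C1-C6. Three of the ring bonds drawn single show a bond order of 1.06 for C2-C4, a bond order of 1.09 for C2-C1 and a bond order of 1.20 for C8-C10. The remaining ring bond has a bond order of 1.13 for C10-C6. In the departing bridge we find a bond order of 1.40 for O7-C3.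

And the two bonds that break? The bond order of C2-C3 at the transition state, 0.68, is larger than that of C10-O7, 0.45. Counted against the whole change, C2-C3 has made 25% of its change in bond order at the transition state, and C10-O7 has made 50% of its change in bond order. C10-O7 is further along than C2-C3 at the transition state, with a synchronicity of 0.67 at the transition state. As for the course of the step, the path runs in one stage. On average the two breaking bonds stand at 37% of their change in bond order at the transition state.

The blind forecast that the transition state would be early holds: the saddle point is early.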